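`c1ccc(O[C:2](/[CH:7]=[CH:3]\[CH:8]=[CH2:5])=[CH2:6])cc1>>c1ccc(O[C:2]2=[CH:7][CH:3]=[CH:8][CH2:5][CH2:6]2)cc1`

`Br[C:2](/[CH:7]=[CH:3]\[CH:8]=[CH2:5])=[CH2:6]>>Br[C:2]1=[CH:7][CH:3]=[CH:8][CH2:5][CH2:6]1`

One class holds both reactions shown: taken from left to right as drawn, either one is a 6 pi electrocyclic ring closure.

The phenoxy member and the bromo member share the same six reacting carbons and the same bond changes: C6, C2, C7, C3, C8 and C5, joined in that sequence. On the left-hand side of each reaction, these carbons form an open chain with three double bonds, at C2-C6, C3-C7 and C5-C8, and a methylene group at each end, C5 and C6. On the right-hand side, the same carbons form a six-membered ring with two double bonds. The new bond is C5-C6, a single bond between the two methylene ends, and it closes the ring. C2-C7 and C3-C8, single on the left, are double on the right. The double bonds C2-C6, C3-C7 and C5-C8 are gone, and each of those atom pairs is joined by a single bond on the right. The one change between the reactions is the group on C2: the phenoxy member has a phenoxy group, bound through its oxygen, and the bromo member has a bromine atom. On both sides the group sits on C2, an atom whose bonds change. C2 is bonded to C6, so the group stands next to one end of the new bond.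

Neither the kind of energy nor the level changes: each number is an electronic reaction energy at B3LYP-D3(BJ)/def2-SVP; the four numbers rest on the structures optimised in the gas phase; one definition serves both members: right-hand side less left-hand side, taken between the reactant and the product, each at its lowest located minimum; which member has the lower, that is the more negative, reaction energy is said only for differences above 1.0 kcal/mol.

In the gas phase, -19.0 kcal/mol is computed as the reaction energy of the phenoxy member, -21.2 kcal/mol as that of the bromo member; the difference comes to 2.2 kcal/mol, and the lower value belongs to the bromo member.

Taken in a conductor-like polarizable continuum model of toluene, the reaction energy is -18.9 kcal/mol in the phenoxy member's case and -20.9 kcal/mol in the bromo member's; the bromo member's reaction energy is the lower of the two, by 2.0 kcal/mol.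

Run the bromo member's reaction forwards and the phenoxy member's backwards, on paper: the energy of that exchange is the bromo member's reaction energy less the phenoxy member's.

As the medium changes, the phenoxy member's reaction energy shifts by +0.1 kcal/mol, the bromo member's by +0.3 kcal/mol; that takes the difference from -2.2 kcal/mol to -2.0 kcal/mol: a change of 0.2 kcal/mol.

For 108 pairs from 88 reactions of the class, this change of medium shifts a reaction energy by 0.2 kcal/mol and the difference within a pair by 0.1 kcal/mol, median sizes; in eight pairs out of ten the difference changes by at most 0.3 kcal/mol; for the 81 pairs that can be ranked in the gas phase, the ranking in the conductor-like model of toluene is the same in 77, reversed in none and too close to call in 4; this pair was itself counted.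

If a further pair from the class is to be judged, take the difference as it stands in the gas phase and use that value in the conductor-like model of toluene: eight pairs out of ten stay within 0.3 kcal/mol; of the 81 ranked pairs the ranking survives in 77; the 0.1 kcal/mol of a difference compares with 0.2 kcal/mol for a reaction energy on its own: at least double; whether the continuum model is right in itself, these counts do not say.

This pair: a change of 0.2 kcal/mol in the difference, within the 0.3 kcal/mol that covers eight pairs in ten; in the gas phase as in the conductor-like model of toluene, the lower reaction energy belongs to the bromo member.

How often such an estimate holds was counted on some computed cases of the class; for further cases it may hold less often.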